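`C[B@H-:4](Cc1ccccc1)[N+:3](C)=[CH2:7]>>C[B:4](Cc1ccccc1)[N:3](C)[CH3:7]`

`C[B@@H-:4](C1OCCO1)[N+:3](C)=[CH2:7]>>C[B:4](C1OCCO1)[N:3](C)[CH3:7]`

Read from left to right, both reactions drawn here are of one class: each is a hydride shift from boron to carbon in the Lewis adduct of a borane and an imine.

One group on boron is swapped between the two drawings: the benzyl member has a benzyl group on B4, and the 1,3-dioxolan-2-yl member has a 1,3-dioxolan-2-yl group there. That is the single change. In the benzyl member, a methylene carbon ties B4 to a phenyl ring. In the 1,3-dioxolan-2-yl member, B4 is bonded straight to a ring carbon of a five-membered ring, the carbon that stands between the two oxygens.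

Each starting molecule has a four-coordinate boron, B4, with a formal negative charge. It holds a methyl group, the varied group, the hydrogen H4 and the nitrogen N3. N3 bears the formal positive charge, a methyl group and a double bond to the methylene carbon C7.

In both members, B4-H4 breaks, H4-C7 forms and C7-N3 drops to a single bond. The varied group sits directly on B4, one of the two atoms of the bond that breaks. Each product is neutral: B4 is three-coordinate, with its methyl group, the varied group and N3, and N3 carries two methyl groups, one of them being C7 with the former H4 on it.

Every barrier below is computed at B3LYP-D3(BJ)/def2-SVP in the gas phase; the zero of both barriers is the reactant at its lowest located minimum; two barriers that lie 1.0 kcal/mol or less apart count as too close to call; both kinds of energy rest on the geometries computed at B3LYP-D3(BJ)/def2-SVP, and the harmonic frequencies are computed there too; the free energies are for 298.15 K, each molecule taken as an ideal gas at 1 atm.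

The benzyl member's barrier stands at 30.3 kcal/mol and the 1,3-dioxolan-2-yl member's at 32.2 kcal/mol in electronic energy: the benzyl member has the lower one, by 1.9 kcal/mol.

In free energy the calculation gives 28.7 kcal/mol for the benzyl member and 31.1 kcal/mol for the 1,3-dioxolan-2-yl member, a gap of 2.4 kcal/mol with the benzyl member as the lower.

From electronic energy to free energy the benzyl member's barrier moves by -1.6 kcal/mol and the 1,3-dioxolan-2-yl member's by -1.1 kcal/mol: the gap (the 1,3-dioxolan-2-yl member's barrier less the benzyl member's) goes from +1.9 kcal/mol to +2.4 kcal/mol and so moves by 0.5 kcal/mol.

Among 115 counted pairs that 80 reactions of the class form, a single barrier moves by a median of 0.7 kcal/mol, the gap of a pair by a median of 0.6 kcal/mol, signs left aside; eight of ten gaps keep within 1.3 kcal/mol; 75 of the pairs have a gap that is called in electronic energy: in free energy the order is kept in 66 of these, turned round in none and too close to call in 9; the count holds this pair too.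

If a further pair of this class is in question, the gap in free energy is estimated as the gap in electronic energy, plus or minus 1.3 kcal/mol in eight cases of ten; against a gap's 0.6 kcal/mol, a barrier's own median move is 0.7 kcal/mol: more, but not twice as much; these numbers leave aside how near the harmonic treatment comes to the truth.

The gap of this pair moves by 0.5 kcal/mol, which lies within the 1.3 kcal/mol of eight in ten; the benzyl member has the lower barrier in electronic energy and in free energy alike: the order holds.

How often such an estimate holds was counted on some computed cases of the class; for further cases it may hold less often.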